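Start with the groups at the reacting atoms, which you can read straight from the drawing: `FC(F)(F)[C:8]#[N+:4][S-:1].CCS(=O)(=O)[C:6]#[N:2]>>CCS(=O)(=O)[c:6]1[s:1][n:4][c:8](C(F)(F)F)[n:2]1`. As drawn, from left to right, this step is a 1,3-dipolar cycloaddition of a nitrile sulfide to a cyano group. What does the left-hand molecule carry? A trifluoromethyl group stands on C8, and C8 is joined by a triple bond to N4, which bears a formal plus charge; S1, at the end of that chain, bears a formal minus charge. And the other molecule? It is an ethyl sulfone with a cyano group: the ethylsulfonyl group stands on C6, and C6 is joined by a triple bond to N2. On the product side you find one molecule, with a five-membered ring and no formal charges. Where do the ring atoms come from? Three of them, S1, N4 and C8, come from the left-hand molecule, and two of them, C6 and N2, from the other one. Which bonds are new? Two bonds form: C8-N2 joins the carbon of the nitrile sulfide to the nitrogen of the cyano group, and S1-C6 joins the terminal sulfur to the cyano carbon. Which bonds are gone? The two triple bonds are gone: C8-N4 and N2-C6 are triple bonds on the left and ring bonds on the right. Throughout this class two molecules become one; the two reaction energies told here are taken between the separate, relaxed molecules of the two sides, as the product side's energy less the reactant side's; the geometries, the harmonic frequencies and the energies all come from one level, B3LYP-D3(BJ)/def2-SVP in the gas phase. A correction of +3.6 kcal/mol leads from this step's reaction energy of -67.5 kcal/mol in electronic energy to -63.9 kcal/mol with zero-point energy. The correction is a change in zero-point energy, the energy that every vibration keeps even at absolute zero: two molecules end as one, so free motion has turned into further vibrations, and the product side holds more zero-point energy. Over all 22,029 computed steps in which two molecules become one, whatever their class, none larger than 28 non-hydrogen atoms, the middle one of the corrections is +4.5 kcal/mol; four in five stay between +3.4 kcal/mol and +5.6 kcal/mol; so a step of no known class is estimated by its electronic reaction energy plus 4.5 kcal/mol, with 1.1 kcal/mol as the margin. That count is mostly of cycloadditions, though, and a whole class of any kind can lie outside its margin. Narrowed to this class (61 counted steps) the median correction is +3.7 kcal/mol and four in five fall between +3.4 kcal/mol and +4.9 kcal/mol; this step's own correction lies inside that range. On a further step of the class the estimate of the reaction energy with zero-point energy is its electronic reaction energy plus 3.7 kcal/mol, give or take 1.2 kcal/mol, that range's farthest reach from its median; it is the correction's spread that the margin measures: how accurate the reaction energy is at this level is another matter. For this step the count of molecules alone leads to -63.0 kcal/mol, the calculation to -63.9 kcal/mol: a gap of 0.9 kcal/mol, inside the count's margin of 1.1 kcal/mol. By the class's rule the estimate is -67.5 kcal/mol plus 3.7 kcal/mol, or -63.8 kcal/mol: a gap of 0.1 kcal/mol to the computed -63.9 kcal/mol, inside that rule's margin of 1.2 kcal/mol; on this step the class's rule is the closer of the two.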